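What can be read off the drawing before any number is asked for? The reactant is `CN(C)[C:2]([O:6][C@H:3](C#N)[CH:1]=[CH2:7])=[CH2:9]`. C2 carries a dimethylamino group, a terminal methylene C9 by a double bond, and the oxygen O6. O6 is joined to C3, and C3 bears a cyano group and the vinyl unit made of C1 and C7. The product is `CN(C)[C:2](=[O:6])[CH2:9][CH2:7]/[CH:1]=[CH:3]/C#N`. Comparing the two drawings, C9-C7 forms and O6-C3 breaks. C2-O6 rises to a double bond, C3-C1 rises to a double bond, C9-C2 drops to a single bond, and C1-C7 drops to a single bond. The reacting atoms form a ring of six atoms at the transition state, and its shape is a boat.

What would one make of this with the structures alone? The forecaster reasoned that the dimethylamino group on C2 pushes electron density toward O6 and C9 and so weakens the bond from O6 to C3. The forecaster thought that the cyano group on C3 supports the developing allyl fragment. It therefore expected O6-C3 to change before C9-C7, and it expected a single pericyclic event with no intermediate. For the barrier, the forecaster argued that the amino group should bring down the value of an unsubstituted allyl vinyl ether, while the boat shape should cost something back. The forecaster judged that the transition state would be central, since cleavage should be advanced while the new double bonds should be only partly made.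

Two conventions have to be fixed before any figure can be weighed. For the energies, barriers are counted from the minimum at the reactant end of the path; unless something else is named they are given in electronic energy, in the gas phase, at B3LYP-D3(BJ)/def2-SVP. For the bonds, by bond order is meant the Wiberg bond order in the IAO basis.

Where do the two ends C9 and C7 stand at the start of the stretch, and what does the bond at O6 look like there? In the calculation, 3% into the stretch of the path in which the bonds change, the electronic energy at B3LYP-D3(BJ)/def2-SVP in the gas phase stands at 6.6 kcal/mol above the minimum at the reactant end of the path; C9-C7 is 2.85 Å long (bond order 0.04), O6-C3 is 1.49 Å long (0.86).

The next thing a sceptic needs is the place of the top of the path. The transition state comes at 33% of the stretch of the path in which the bonds change. On that position, the blind forecast that the transition state would be central does not hold: judged by how far the bond changes have come, the transition state is early.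

How high is that top? The path itself has a 15.0 kcal/mol barrier in electronic energy above the minimum at the reactant end of the path at B3LYP-D3(BJ)/def2-SVP in the gas phase. On the same geometries a second method finds a 22.5 kcal/mol barrier in electronic energy above the minimum at the reactant end of the path at ωB97M-V/def2-TZVP//B3LYP-D3(BJ)/def2-SVP in the gas phase. Set against the height, the blind forecast of 29.0 kcal/mol for the barrier in electronic energy above the minimum at the reactant end of the path at B3LYP-D3(BJ)/def2-SVP in the gas phase came out 14.0 kcal/mol too high.

Beyond the top, the same two distances are worth a second look, now with the energy on the other side of the maximum. Computed there, 51% into the stretch of the path in which the bonds change, the electronic energy at B3LYP-D3(BJ)/def2-SVP in the gas phase stands at 11.5 kcal/mol above the minimum at the reactant end of the path; C9-C7 is 2.41 Å long (bond order 0.44), O6-C3 is 2.07 Å long (0.24).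

Does any resting place interrupt the path? The blind forecast that the path would run in one stage holds: along the path the bonds change in one stage.

What remains is the sequence of the two bonds. O6-C3 is half changed at 34% of the stretch of the path in which the bonds change, and C9-C7 is half changed at 55% of that stretch. As to the sequence, the blind forecast that O6-C3 would change before C9-C7 along the path has the numbers leaning in its favour: they put O6-C3 ahead, though not by enough on every measure for a firm call.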